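The reactant `[H]/[N:9]=[CH:8]/[CH:2]1[C:3](=O)NC1(C)N` is a four-membered cyclic amide. Its carbonyl carbon C3 is bonded to the ring nitrogen, to the carbonyl oxygen and to the ring carbon C2. C2 in turn carries, outside the ring, the imine carbon C8, which is doubly bonded to N9; N9 bears one hydrogen. The fourth ring atom is a carbon with a methyl group and an amino group. The product `CC1(N)[CH:2]=[CH:8][NH:9][C:3](=O)N1` is a six-membered ring in which C3 sits between two nitrogen atoms. Read from the labelled equation `[H]/[N:9]=[CH:8]/[CH:2]1C(C)(N)N[C:3]1=O>>CC1(N)N[C:3](=O)[NH:9][CH:8]=[CH:2]1`, N9-C3 forms and C3-C2 breaks. As drawn, C2-C8 rises to a double bond. As drawn, N9-C8 drops to a single bond. The carbonyl carbon thus moves from one end of the three-atom unit C2, C8, N9 to the other, and the reacting atoms form a ring of four atoms at the transition state.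

The forecaster reasoned that both changing bonds meet at C3, so that the behaviour of the leaving and the incoming partner should decide the course. It reasoned that C3-C2 would be the weak link of the small ring and would stretch readily. The forecaster pictured the ring nitrogen supporting the departing carbonyl carbon, while the negative character left on C2 would spread through the imine onto N9. To the forecaster, N9 would attack C3 only once C2 had let go. It therefore expected C3-C2 to change before N9-C3, over a single saddle point but in two stages, breaking and then making. The barrier was expected to stay moderate since the fragment should be stabilised at both ends, though the forecaster thought that a four-centre arrangement and charge separation would add to the cost. The saddle point was expected near the middle of the path, a central position.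

On conventions, what follows is electronic energy at B3LYP-D3(BJ)/def2-SVP in the gas phase wherever nothing else is named, with each barrier counted from the minimum at the reactant end of the path, and bond orders are Wiberg bond orders in the IAO basis. The place to look is the top of the path, where C3 stands between its old partner and its new one: 39% into the stretch of the path in which the bonds change, the electronic energy at B3LYP-D3(BJ)/def2-SVP in the gas phase stands at 47.1 kcal/mol above the minimum at the reactant end of the path; N9-C3 is 1.92 Å long (bond order 0.42), C3-C2 is 2.12 Å long (0.39). The climb to this point amounts to a 47.1 kcal/mol barrier in electronic energy above the minimum at the reactant end of the path at B3LYP-D3(BJ)/def2-SVP in the gas phase. A second functional on the same geometries gives a 49.7 kcal/mol barrier in electronic energy above the minimum at the reactant end of the path at ωB97M-V/def2-TZVP//B3LYP-D3(BJ)/def2-SVP in the gas phase. On the height, the blind forecast of 32.0 kcal/mol for the barrier in electronic energy above the minimum at the reactant end of the path at B3LYP-D3(BJ)/def2-SVP in the gas phase came out 15.1 kcal/mol too low. The blind forecast that the transition state would be central holds: judged by how far the bond changes have come, the transition state is central.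

What remains to ask is how the two bonds at C3 are timed. In the calculation C3-C2 reaches half of its change at 35% of the stretch of the path in which the bonds change, and N9-C3 reaches half of its change at 45% of that stretch. As to the sequence, the blind forecast that C3-C2 would change before N9-C3 along the path has the numbers leaning in its favour: they put C3-C2 ahead, though not by enough on every measure for a firm call. Concerning the profile of the path, the forecast that the path would run in two stages does not hold: the path runs in one stage. The final thing to inspect is the closed six-membered ring at the product end: 100% into the stretch of the path in which the bonds change, the electronic energy at B3LYP-D3(BJ)/def2-SVP in the gas phase stands at 4.4 kcal/mol below the minimum at the reactant end of the path; N9-C3 is 1.43 Å long (bond order 0.95), C3-C2 is 2.63 Å long (0.00).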